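Start with the drawing: `C[C:8]([CH:9]=[CH2:1])=[CH2:2].CC[C:4]#[C:7]C(=O)C(F)(F)F>>CC[C:4]1=[C:7](C(=O)C(F)(F)F)[CH2:1][CH:9]=[C:8](C)[CH2:2]1`. I take the groups in turn. C8 carries a methyl group and is bonded to C9 and to the methylene end C2. C9 carries a hydrogen and is bonded to the other methylene end, C1. On the alkyne, C4 carries an ethyl group. C7 carries a ketone carbonyl group, and that carbonyl bears a trifluoromethyl group. I read the changes from the two sides. C1-C7 forms. C2-C4 forms. C9-C8 rises to a double bond. C1-C9 drops to a single bond, C8-C2 drops to a single bond, and C4-C7 drops from a triple to a double bond.

The step drawn here, read from left to right, is a Diels-Alder reaction with an alkyne as the dienophile. Turning an acyl group about its bond to the alkyne carbon can give more than one saddle point, and only one of them is given here, so its barrier is not shown to be the lowest; a check of eight reactions of amide, aldehyde, trifluoromethyl ketone and diester alkynes (b3lyp-d3bj with def2-svp, up to five starts each) found two to four, the two lowest about the same in height on six, close on two.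

At the saddle point the reacting atoms form a ring of six atoms. Now I fix my questions. How high is this saddle point? How far does that height differ from level to level? And what reaction energy goes with each level?

I settle the ground next. The saddle point and the minima on both sides were optimised at B3LYP-D3(BJ)/def2-SVP. Every other level here is a single point on those structures. Unless something else is named, an energy here is an electronic energy at B3LYP-D3(BJ)/def2-SVP in the gas phase and a barrier is counted from the separated molecules.

My baseline for this saddle point is a 10.2 kcal/mol barrier at B3LYP-D3(BJ)/def2-SVP in the gas phase, in electronic energy, above the separated molecules. Now the single points, one name at a time. The series opens with a 19.3 kcal/mol barrier at B3LYP/6-31G(d)//B3LYP-D3(BJ)/def2-SVP in the gas phase, in electronic energy, above the separated molecules. Next comes an 11.2 kcal/mol barrier at PBE0-D3(BJ)/def2-TZVP//B3LYP-D3(BJ)/def2-SVP in the gas phase, in electronic energy, above the separated molecules. Then I write down a 17.4 kcal/mol barrier at M06-2X/def2-TZVP//B3LYP-D3(BJ)/def2-SVP in the gas phase, in electronic energy, above the separated molecules. The series closes with a 17.9 kcal/mol barrier at ωB97X-D/def2-TZVP//B3LYP-D3(BJ)/def2-SVP in the gas phase, in electronic energy, above the separated molecules.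

Now I turn to the far end of the path, the product against the two reactants. My baseline there is a -66.5 kcal/mol reaction energy at B3LYP-D3(BJ)/def2-SVP in the gas phase, in electronic energy, between the separate, relaxed molecules of the two sides. I keep the order of names, and the opening entry is a -56.7 kcal/mol reaction energy at B3LYP/6-31G(d)//B3LYP-D3(BJ)/def2-SVP in the gas phase, in electronic energy, between the separate, relaxed molecules of the two sides. Next I note a -68.1 kcal/mol reaction energy at PBE0-D3(BJ)/def2-TZVP//B3LYP-D3(BJ)/def2-SVP in the gas phase, in electronic energy, between the separate, relaxed molecules of the two sides. Then comes a -60.9 kcal/mol reaction energy at M06-2X/def2-TZVP//B3LYP-D3(BJ)/def2-SVP in the gas phase, in electronic energy, between the separate, relaxed molecules of the two sides. The closing entry is a -63.1 kcal/mol reaction energy at ωB97X-D/def2-TZVP//B3LYP-D3(BJ)/def2-SVP in the gas phase, in electronic energy, between the separate, relaxed molecules of the two sides.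

One job remains. I set each barrier against the baseline, name by name, in that order. Going from B3LYP-D3(BJ)/def2-SVP to B3LYP/6-31G(d)//B3LYP-D3(BJ)/def2-SVP, in electronic energy in the gas phase, raises the barrier, counted from the separated molecules, by 9.1 kcal/mol. Next, going from B3LYP-D3(BJ)/def2-SVP to PBE0-D3(BJ)/def2-TZVP//B3LYP-D3(BJ)/def2-SVP, in electronic energy in the gas phase, moves the barrier, counted from the separated molecules, by 1.0 kcal/mol: the two values count as about the same. For the third pair, going from B3LYP-D3(BJ)/def2-SVP to M06-2X/def2-TZVP//B3LYP-D3(BJ)/def2-SVP, in electronic energy in the gas phase, raises the barrier, counted from the separated molecules, by 7.2 kcal/mol. And for the closing pair, going from B3LYP-D3(BJ)/def2-SVP to ωB97X-D/def2-TZVP//B3LYP-D3(BJ)/def2-SVP, in electronic energy in the gas phase, raises the barrier, counted from the separated molecules, by 7.7 kcal/mol.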